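How does the ester group travel from one ring carbon to its neighbour in this cyclopentadiene, and how high is the climb?

Good question; let us start with the drawing: `CO[C:8](=O)[C@@:9]1(C)[CH:6]=[CH:7][C:4](c2ccccc2F)=[CH:3]1>>CO[C:8](=O)[C@@H:6]1[C:9](C)=[CH:3][C:4](c2ccccc2F)=[CH:7]1`. In the reactant, C9 is the quaternary ring carbon. It carries the methyl group and the ester group, whose carbonyl carbon is C8. On one side of C9 stands C6, a ring carbon with one hydrogen, double-bonded to C7. On the other side stands C3, also with one hydrogen, double-bonded to C4, and C4 carries the fluorophenyl group. The ring has five atoms. On the right of the arrow the ester group sits on C6, and the methyl group is still on C9. So C8-C6 forms and C8-C9 breaks. C9-C3 rises to a double bond and C7-C4 rises to a double bond, while C6-C7 drops to a single bond and C4-C3 drops to a single bond.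

The step drawn here, read from left to right, is a [1,5]-sigmatropic shift of an acyl group around a cyclopentadiene ring.

Here is what one might reason from the structures alone. The forecaster expected the step to run downhill, since a quaternary carbon would give way to an alkene carbon bearing the methyl group. The forecaster reasoned that a downhill shift should have an early transition state, with C8 still near C9. The forecaster pictured the old bond stretching appreciably before the new bond had shortened much, so it expected C8-C9 to change before C8-C6. It concluded that both changes should fall in a single event with no intermediate, on a path of one stage. The forecaster argued that the carbonyl pi system could interact with the ring in a bridged arrangement, and it judged that the barrier should be typical of a carbonyl group migration on a substituted cyclopentadiene.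

Now let us walk the path. Barriers are counted from the minimum at the reactant end of the path; unless something else is named they are given in electronic energy, in the gas phase, at B3LYP-D3(BJ)/def2-SVP. Charges are IAO charges and bond orders are Wiberg bond orders in the IAO basis.

Keep your eye on the two bonds at C8: at 24% of the stretch of the path in which the bonds change the electronic energy at B3LYP-D3(BJ)/def2-SVP in the gas phase is 14.9 kcal/mol above the minimum at the reactant end of the path, with C8-C6 at 2.14 Å (bond order 0.10), C8-C9 at 1.64 Å (0.80).

Where does the transition state lie? The transition state comes at 51% of the stretch of the path in which the bonds change. The blind forecast that the transition state would be early does not hold: judged by how far the bond changes have come at the transition state, 49% on average (under 40% early, over 60% late), the transition state is central; the per cent of the stretch says where it lies on the way, which is another measure.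

How high is that saddle point? The calculation gives a 30.7 kcal/mol barrier in electronic energy above the minimum at the reactant end of the path at ωB97M-V/def2-TZVP//B3LYP-D3(BJ)/def2-SVP in the gas phase. Beside it stands a 28.3 kcal/mol barrier in electronic energy above the minimum at the reactant end of the path at B3LYP-D3(BJ)/def2-SVP in the gas phase. The blind forecast of 26.0 kcal/mol for the barrier in electronic energy above the minimum at the reactant end of the path at B3LYP-D3(BJ)/def2-SVP in the gas phase came out 2.3 kcal/mol too low.

Do the two bonds at C8 change together or one after the other? C8-C9 is half changed at 49% of the stretch of the path in which the bonds change, and C8-C6 is half changed at 54% of that stretch. The blind forecast that C8-C9 would change before C8-C6 along the path stays open: the calculation does not settle it. Regarding the shape of the path, the forecast that the path would run in one stage holds: along the path the bonds change in one stage.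

Read C8-C6 and C8-C9 once more past the saddle point: at 98% of the stretch of the path in which the bonds change the electronic energy at B3LYP-D3(BJ)/def2-SVP in the gas phase is 5.8 kcal/mol above the minimum at the reactant end of the path, with C8-C6 at 1.55 Å (bond order 0.88), C8-C9 at 2.27 Å (0.05).

At 98% of that stretch the path is not yet at its end: the energy there lies 9.3 kcal/mol above the minimum at the product end of the path. The step as a whole carries a -3.5 kcal/mol reaction energy in electronic energy between the minima at the two ends of the path at B3LYP-D3(BJ)/def2-SVP in the gas phase.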